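The first thought on seeing the structures would go to the step as drawn: `O=[N+]([O-])/[CH:7]=[CH:2]/[CH:9]=[CH2:4].c1cc(C[CH:5]=[O:1])ccn1>>O=[N+]([O-])[C@@H:7]1[CH:2]=[CH:9][CH2:4][C@H:5](Cc2ccncc2)[O:1]1`. The step drawn here, read from left to right, is a hetero-Diels-Alder reaction of a diene with a heterodienophile. Partner A is `[CH2:4]=[CH:9]/[CH:2]=[CH:7]/[N+](=O)[O-]`, which bears C2, C4, C7 and C9, and partner B is `[O:1]=[CH:5]Cc1ccncc1`, which bears O1 and C5. In partner A a nitro group stands on C7, and the chain runs on through C2 and C9 to the methylene end C4. In partner B the aldehyde carbon C5 carries O1 and a pyridylmethyl group. Two bonds form, C4-C5 and C7-O1, and the product as drawn holds a ring of six atoms: C7, C2, C9, C4, C5 and O1. C9-C2 rises to a double bond, while C4-C9, C2-C7 and C5-O1 each drop to a single bond.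

The forecaster reasoned that the nitro group would pull electron density out of the diene. It judged the aldehyde to be an electron-poor partner as well, and it expected no strongly polarized donor-acceptor match. The forecaster thought that a carbonyl would still be a reactive partner with a low-lying empty orbital on carbon. From that pairing the forecaster reasoned toward a figure for the barrier. The forecaster reasoned that the largest donor coefficient would lie on C4 at the far end from the nitro group. The forming C4-C5 bond should have the length of a typical partly formed carbon-carbon bond. O1 was thought to be the more electron-rich end of the carbonyl, and C7 was thought to suffer from the nitro group directly on it. C7-O1 should therefore stay noticeably longer than C4-C5. The forecaster concluded that the transition state would be central overall, with one bond tight and the other still open.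

The path has a single stage, and the transition state shows a single imaginary frequency of 607i cm-1. For the new carbon-carbon bond the calculation gives a C4-C5 distance of 1.53 Å at the product end of the path and a C4-C5 distance of 1.98 Å at the transition state. The forecast of 2.02 Å for C4-C5 is 0.04 Å longer than the calculated value and counts as a hit. The new carbon-oxygen bond comes with a C7-O1 distance of 1.37 Å at the product end of the path and a C7-O1 distance of 2.04 Å at the transition state. The forecast of 2.45 Å for C7-O1 is 0.41 Å longer than the calculated value.

How far have the bonds come at this geometry? The bond orders are of Wiberg's kind, in the IAO basis and the charges are IAO charges, at B3LYP-D3(BJ)/def2-SVP. The two new bonds appear as C4-C5 with a bond order of 0.51 at the transition state and C7-O1 with a bond order of 0.34. Within the old framework the chain has C9-C2 with a bond order of 1.42, C4-C9 with a bond order of 1.38 and C2-C7 with a bond order of 1.44. The carbonyl of partner B has C5-O1 with a bond order of 1.41. C4-C5 stands at 51% of its change in bond order, and C7-O1 stands at 32% of its change in bond order. On average the two forming bonds stand at 42% of their change in bond order. The blind forecast that the transition state would be central holds: the saddle point is central.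

The energies come next. Here the level is ωB97M-V/def2-TZVP//B3LYP-D3(BJ)/def2-SVP in the gas phase, energies are told in electronic energy and a barrier is measured from the separated molecules, save where something else is named. Reshaping the two partners has its price: the electronic distortion energy of partner A at B3LYP-D3(BJ)/def2-SVP in the gas phase, 28.3 kcal/mol, is larger than that of partner B, 17.0 kcal/mol. Facing that price stands an electronic interaction energy of -26.4 kcal/mol between the two distorted partners at the transition state at B3LYP-D3(BJ)/def2-SVP in the gas phase. On the frontier orbitals, the gap from the HOMO of partner B to the LUMO of partner A at B3LYP-D3(BJ)/def2-SVP, 4.0 eV, is smaller than the gap from the HOMO of partner A to the LUMO of partner B at B3LYP-D3(BJ)/def2-SVP, 6.5 eV. As for the flow of charge, partner A has given up 0.17 e of charge at the transition state, and partner B has taken up 0.17 e of charge at the transition state. Over the full step the calculation has a -30.4 kcal/mol reaction energy at ωB97M-V/def2-TZVP//B3LYP-D3(BJ)/def2-SVP in the gas phase, in electronic energy, between the separate, relaxed molecules of the two sides. How high is the climb itself? The barrier in electronic energy above the separated molecules in the gas phase, always with the saddle point and the minima on both sides as optimised at B3LYP-D3(BJ)/def2-SVP, comes to 19.0 kcal/mol at B3LYP-D3(BJ)/def2-SVP, 21.2 kcal/mol at M06-2X/6-31G(d), 22.2 kcal/mol at ωB97X-D/def2-SVP, 27.0 kcal/mol at ωB97X-D/def2-TZVP and 25.4 kcal/mol at ωB97M-V/def2-TZVP. The blind forecast of 27.0 kcal/mol for the barrier in electronic energy above the separated molecules at ωB97M-V/def2-TZVP//B3LYP-D3(BJ)/def2-SVP in the gas phase lies 1.6 kcal/mol over the calculated value and counts as a hit.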